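In the reactant of `C=[CH:2][CH:9](N)[C:6](=[O:4])[N:8](C)C>>N[CH:9]=[C:6]=[O:4].C=[CH:2][N:8](C)C`, three groups sit around the reacting atoms: C2 is the inner carbon of a vinyl group with a methylene end; C9, bonded to C2, bears an amino group and one hydrogen; and C6, bonded to C9, is the carbonyl carbon of a dimethylamide group, double-bonded to O4 and single-bonded to N8, which holds two methyl groups. The steps classed with this one are steps that start from one molecule, taken from two public data sets and computed anew; they share one pattern of bonds with it: a carbon-nitrogen bond forms, a carbon-carbon bond breaks, a carbon-nitrogen bond breaks and a carbon-carbon single bond becomes a double bond. Membership goes by the changing bonds and by which of them share an atom, not by what else the molecule bears; the largest member has 10 non-hydrogen atoms. Here N8-C2 forms, between the amide nitrogen and the inner vinyl carbon. C9-C2 breaks, which detaches the vinyl group from the carbon bearing the amino group. N8-C6 breaks, which ends the amide linkage. C9-C6 rises to a double bond. The products are two separate molecules: `N[CH:9]=[C:6]=[O:4]`, a ketene with the amino group on C9 and with C6 double-bonded to C9 and O4, and `C=[CH:2][N:8](C)C`, in which C2 now bears N8 beside its methylene end. At the saddle point four of the five labelled atoms form a ring, and the fifth lies outside it. On geometries from B3LYP-D3(BJ)/def2-SVP throughout: electronic energies in the gas phase, with barriers from the minimum at the reactant end of the path. 83.4 kcal/mol at B3LYP/def2-SVP, 82.1 kcal/mol at B3LYP-D3(BJ)/def2-SVP: this step's barrier moves by -1.3 kcal/mol between the two. For that change the class's median is -0.5 kcal/mol over 419 steps computed alike; eight of ten lie between -1.5 kcal/mol and +0.1 kcal/mol; this step lies inside that span. In the median the class hardly moves, by -0.5 kcal/mol: what matters is the allowance; for a next step computed alike expect the barrier at B3LYP-D3(BJ)/def2-SVP within 1.0 kcal/mol of its barrier at B3LYP/def2-SVP plus the class's median: it held in eight of ten or more of these steps. Taken as it is, this step's barrier at B3LYP/def2-SVP misses the one at B3LYP-D3(BJ)/def2-SVP by 1.3 kcal/mol; with the median added the sum reads 82.9 kcal/mol and misses by 0.8 kcal/mol: within the allowance. This step belongs to the 419 steps counted.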